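Let us start with what we can read off the board. In the diene `[CH2:7]=[CH:9]/[CH:2]=[CH:8]/C(F)(F)F`, C8 carries the trifluoromethyl group and C7 is a methylene end. In the quinone `O=C1C=CC(=O)[C:5](Cl)=[CH:1]1`, C5 carries the chlorine, C1 carries a hydrogen, and each of these two carbons stands next to a carbonyl carbon. Joining the molecules, C7-C1 and C8-C5 form as new bonds, C9-C2 rises to a double bond, and C7-C9, C2-C8 and C1-C5 each drop to a single bond. The trifluoromethyl group and the chlorine end up on neighbouring carbons, C8 and C5. The six atoms C7, C9, C2, C8, C5 and C1 make up the ring of the exo transition state.

As drawn, from left to right, this step is a Diels-Alder reaction.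

How high should the climb be? The forecaster reasoned that both carbonyl groups and the chlorine make the quinone a strongly activated partner. It reasoned that the trifluoromethyl group makes the diene a poorer donor than a plain diene. Joining the two most substituted ends should raise the barrier somewhat. And the overall energy of the step? The forecaster reasoned that exchanging two pi bonds for two sigma bonds should be strongly downhill. Lost conjugation in the quinone should pay part of that gain back, and the neighbouring trifluoromethyl group and chlorine should claim a further part.

Now we need a number, and a convention for it. The level is ωB97M-V/def2-TZVP//B3LYP-D3(BJ)/def2-SVP in the gas phase and the energies are given in electronic energy, unless something else is named; a barrier is counted from the separated molecules. For this saddle point the calculation gives a 20.2 kcal/mol barrier in electronic energy above the separated molecules at ωB97M-V/def2-TZVP//B3LYP-D3(BJ)/def2-SVP in the gas phase. The blind forecast of 20.0 kcal/mol for the barrier in electronic energy above the separated molecules at ωB97M-V/def2-TZVP//B3LYP-D3(BJ)/def2-SVP in the gas phase was 0.2 kcal/mol too low, which counts as a hit. For the whole step we arrive at a reaction energy in electronic energy between the separate, relaxed molecules of the two sides at ωB97M-V/def2-TZVP//B3LYP-D3(BJ)/def2-SVP in the gas phase that comes to -41.5 kcal/mol. The blind forecast of -33.0 kcal/mol for the reaction energy in electronic energy between the separate, relaxed molecules of the two sides at ωB97M-V/def2-TZVP//B3LYP-D3(BJ)/def2-SVP in the gas phase was 8.5 kcal/mol too high.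

Let us keep the structures and change only the way the energy is evaluated. The barrier in electronic energy above the separated molecules in the gas phase, always with the saddle point and the minima on both sides as optimised at B3LYP-D3(BJ)/def2-SVP, comes to 12.9 kcal/mol at B3LYP-D3(BJ)/def2-SVP, 26.8 kcal/mol at B3LYP/6-31G(d), 16.7 kcal/mol at M06-2X/6-311+G(d,p), 19.9 kcal/mol at M06-2X/def2-TZVP and 20.2 kcal/mol at ωB97M-V/def2-TZVP. On the board we can draw three arrows from the level of the geometry. Along the first arrow, going from B3LYP-D3(BJ)/def2-SVP to M06-2X/6-311+G(d,p)//B3LYP-D3(BJ)/def2-SVP, in electronic energy in the gas phase, raises the barrier, counted from the separated molecules, by 3.8 kcal/mol. Along the second, going from B3LYP-D3(BJ)/def2-SVP to M06-2X/def2-TZVP//B3LYP-D3(BJ)/def2-SVP, in electronic energy in the gas phase, raises the barrier, counted from the separated molecules, by 7.0 kcal/mol. Along the third, going from B3LYP-D3(BJ)/def2-SVP to B3LYP/6-31G(d)//B3LYP-D3(BJ)/def2-SVP, in electronic energy in the gas phase, raises the barrier, counted from the separated molecules, by 13.9 kcal/mol.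

Last we surround the molecules with a continuum, and each of two solvents comes with two models. For the first solvent, going from the gas phase to a conductor-like polarizable continuum model of acetonitrile at B3LYP-D3(BJ)/def2-SVP, in electronic energy, lowers the barrier, counted from the separated molecules, by 1.4 kcal/mol. With the second model of that solvent, going from the gas phase to the SMD (solvation model based on density) continuum model of acetonitrile at B3LYP-D3(BJ)/def2-SVP, in electronic energy, lowers the barrier, counted from the separated molecules, by 1.5 kcal/mol. Now the other solvent, where going from the gas phase to a conductor-like polarizable continuum model of toluene at B3LYP-D3(BJ)/def2-SVP, in electronic energy, moves the barrier, counted from the separated molecules, by 0.7 kcal/mol, which counts as about the same. With its second model, going from the gas phase to the SMD (solvation model based on density) continuum model of toluene at B3LYP-D3(BJ)/def2-SVP, in electronic energy, moves the barrier, counted from the separated molecules, by 0.4 kcal/mol, which counts as about the same.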